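`CO[C:7](=O)[C@:4]1(C)[CH:2]=[CH:3][CH:1]=[C:8]1OC`

What becomes of the barrier when the methoxy group on C8 of `CO[C:7](=O)[C@:4]1(C)[CH:2]=[CH:3][CH:1]=[C:8]1OC` gives way to the trifluoromethoxy group of `CO[C:7](=O)[C@@:4]1(C)[CH:2]=[CH:3][CH:1]=[C:8]1OC(F)(F)F`? The five-membered ring runs C4, C2, C3, C1, C8, and C4 carries a methyl group and the ester group, whose carbonyl carbon is C7. The methoxy member reacts as `CO[C:7](=O)[C@:4]1(C)[CH:2]=[CH:3][CH:1]=[C:8]1OC>>CO[C:7](=O)[C@H:2]1[C:4](C)=[C:8](OC)[CH:1]=[CH:3]1`. C7-C2 forms and C7-C4 breaks, and the ester group moves from C4 to the neighbouring ring carbon C2, while the methyl group stays on C4. The double bonds of the ring move with it: C4-C8 rises to a double bond, C3-C1 rises to a double bond, C2-C3 drops to a single bond and C1-C8 drops to a single bond. The varied group stands on C8, next to C4, the carbon that gives up the ester group. The oxygen on C8 carries a methyl group in one member and a trifluoromethyl group in the other. How high is the barrier in each member, what do the distances at C4 and C2 look like at the transition state, and where does each step end?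

Throughout, energies are given in electronic energy at ωB97M-V/def2-TZVP//B3LYP-D3(BJ)/def2-SVP in the gas phase and a barrier is counted from the reactant at its lowest located minimum, unless something else is named. As computed, from the methoxy member to the trifluoromethoxy member the barrier in electronic energy above the reactant at its lowest located minimum at ωB97M-V/def2-TZVP//B3LYP-D3(BJ)/def2-SVP in the gas phase goes down by 2.6 kcal/mol, from 33.0 kcal/mol to 30.4 kcal/mol. At C4, beside the varied group, the bond to ask about is C7-C4. The calculation finds that C7-C4 at the transition state of the methoxy member, 1.83 Å, is shorter than that bond at the transition state of the trifluoromethoxy member, 1.89 Å. At the other end of the moving ester group stands C7-C2. In the optimised structures, C7-C2 at the transition state of the methoxy member, 1.80 Å, is shorter than that bond at the transition state of the trifluoromethoxy member, 1.89 Å. Inside each member the forming and the breaking bond stand side by side: C7-C2 at the transition state of the methoxy member, 1.80 Å, and C7-C4, 1.83 Å, are about the same, and C7-C2 at the transition state of the trifluoromethoxy member, 1.89 Å, and C7-C4, 1.89 Å, are about the same. Along the path, the transition state is central in both members.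

Bond changes come next, and by bond order is meant the Wiberg bond order in the IAO basis, at B3LYP-D3(BJ)/def2-SVP. The mean share of their change in bond order that the two forming and breaking bonds have made at the transition state of the methoxy member, 51%, and that at the transition state of the trifluoromethoxy member, 49%, are about the same. Taken bond by bond, at the transition state of the methoxy member, C7-C2 and C7-C4 are about equally far along. How evenly do the two bonds change across the pair? The synchronicity at the transition state of the methoxy member, 0.97, is larger than that at the transition state of the trifluoromethoxy member, 0.90. Where does each step end? In the computed end points, the reaction energy in electronic energy between the reactant and the product, each at its lowest located minimum at ωB97M-V/def2-TZVP//B3LYP-D3(BJ)/def2-SVP in the gas phase for the trifluoromethoxy member, -3.1 kcal/mol, is lower than that for the methoxy member, 0.9 kcal/mol. In the calculation, the barrier in electronic energy above the reactant at its lowest located minimum at B3LYP-D3(BJ)/def2-SVP in the gas phase for the methoxy member, 30.3 kcal/mol, is higher than that for the trifluoromethoxy member, 27.8 kcal/mol. How does the C7-C4 distance at the transition state go with the barrier in this pair?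

In this pair the lower barrier in electronic energy above the reactant at its lowest located minimum at ωB97M-V/def2-TZVP//B3LYP-D3(BJ)/def2-SVP in the gas phase goes with the longer C7-C4 distance at the transition state.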